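Let us put the step on the board: `CC[C:7](C)=[N+:4]=[N-:6].C[C:2]#[C:5]c1cccnc1>>CC[C@@:7]1(C)[N:4]=[N:6][C:5](c2cccnc2)=[C:2]1C`. The forecaster thought that C7, the carbon of the diazo group, would be the nucleophilic end of the dipole. The step drawn here, read from left to right, is a 1,3-dipolar cycloaddition of a diazo compound to an alkyne. Let us name the two molecules before we go on: partner A is `CC[C:7](C)=[N+:4]=[N-:6]`, which bears N4, N6 and C7, and partner B is `C[C:2]#[C:5]c1cccnc1`, which bears C2 and C5.

Now we read the drawing slowly. C7 carries a methyl group and an ethyl group and is bonded to N4, and N4 is bonded to the terminal nitrogen N6. C2 carries a methyl group, C5 carries the pyridine ring, and a triple bond joins C2 to C5. Two bonds form, C7-C2 and N6-C5, and a ring of five atoms closes through C7, N4, N6, C5 and C2. In that ring C7-N4 drops to a single bond, and C2-C5 drops to a double bond.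

With that on the board, we can retrace the forecaster's reasoning. The forecaster expected the pyridine ring to pull density from C5, which would make C2 the better site for attack by C7. The forecaster reasoned that every reacting carbon bore a substituent, and it expected that to cost energy on the approach. The forecaster assumed that alkynes would react less readily than comparable alkenes. The forecaster mistakenly judged the disubstituted diazo carbon to be fairly stabilized (a diazo compound with only alkyl groups counts as non-stabilized), and it expected a barrier somewhat above that of a terminal alkyne.

The forecaster expected C7-C2 to be the leading contact at the saddle point, and it expected that contact to be shorter than N6-C5. The forecaster reasoned that the two alkyl groups on C7 would stretch C7-C2 a little, and it expected N6-C5 to trail further behind. Two new sigma bonds and a new ring should make the step strongly exothermic, and the forecaster expected an early transition state.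

We turn to the calculation, and we begin with the overall course of the path. The path has a single stage. The optimised saddle point has C7-C2 at 2.29 Å at the transition state. The forecast of 2.30 Å for C7-C2 came out 0.01 Å too long, which counts as a hit. Turning to the other new bond, the same structure shows N6-C5 at 2.36 Å. The forecast of 2.55 Å for N6-C5 came out 0.19 Å too long. For scale, the finished ring has C7-C2 at 1.51 Å at the product end of the path and N6-C5 at 1.44 Å.

Now we need energies, and we fix the convention on the board: the level is B3LYP-D3(BJ)/def2-TZVP//B3LYP-D3(BJ)/def2-SVP in the gas phase, the energies are given in electronic energy and a barrier is counted from the separated molecules, unless something else is named. For the reaction as a whole, the calculation arrives at a -50.7 kcal/mol reaction energy between the separate, relaxed molecules of the two sides, in electronic energy at B3LYP-D3(BJ)/def2-TZVP//B3LYP-D3(BJ)/def2-SVP in the gas phase. Then the climb itself: level after level on the same structures (the saddle point and the minima on both sides, from B3LYP-D3(BJ)/def2-SVP), the barrier in electronic energy above the separated molecules in the gas phase reads 10.4 kcal/mol at B3LYP-D3(BJ)/def2-SVP, 18.8 kcal/mol at B3LYP/6-31G(d), 11.9 kcal/mol at PBE0-D3(BJ)/def2-TZVP, 13.5 kcal/mol at ωB97X-D/def2-SVP and 12.6 kcal/mol at B3LYP-D3(BJ)/def2-TZVP. The blind forecast of 16.0 kcal/mol for the barrier in electronic energy above the separated molecules at B3LYP-D3(BJ)/def2-TZVP//B3LYP-D3(BJ)/def2-SVP in the gas phase came out 3.4 kcal/mol too high.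

Let us look at the frontier orbitals of the two partners. We write the two relevant levels side by side: the HOMO of partner A at -5.3 eV at B3LYP-D3(BJ)/def2-SVP and the LUMO of partner B at -1.2 eV at B3LYP-D3(BJ)/def2-SVP. The gap from the HOMO of partner A to the LUMO of partner B at B3LYP-D3(BJ)/def2-SVP, 4.1 eV, is smaller than the gap from the HOMO of partner B to the LUMO of partner A at B3LYP-D3(BJ)/def2-SVP, 5.5 eV.

Next we want charges and bonds at the saddle point, and we write one convention on the board: bond orders are Wiberg bond orders in the IAO basis and charges are IAO charges, at B3LYP-D3(BJ)/def2-SVP. Across the two partners we note that partner A has given up 0.14 e of charge at the transition state, and partner B has taken up 0.14 e of charge at the transition state. Of the bonds already present in the partners, the saddle point carries a C7-N4 bond order of 1.28 at the transition state, a C2-C5 bond order of 2.44 and an N4-N6 bond order of 2.28. The two new contacts stand at a C7-C2 bond order of 0.28 and an N6-C5 bond order of 0.22.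

How far along the way have they come? C7-C2 has covered 28% of the way to its product bond order, and N6-C5 has covered 20% of the way to its product bond order. On average the two forming bonds stand at 24% of their change in bond order. The calculation adds a synchronicity of 0.84 at the transition state. The blind forecast that the transition state would be early holds: the transition state is early. With the geometries unchanged, a better level, ωB97M-V/def2-TZVP, gives this step a barrier of 13.4 kcal/mol and a reaction energy of -60.1 kcal/mol.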